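How close can a forecast made from the structures alone come to the calculation for this beta-lactone?

Let's take it slowly, and begin with what lay in front of the forecaster. It had the drawing: `N#CC/C=[C:6]1/[CH2:7][C:8](=O)[O:5]1>>N#CCC=[C:6]=[O:5].O=[C:8]=[CH2:7]`. It also had the two bonds marked as breaking, C7-C6 and C8-O5, along with the level and the medium of the calculation. It had none of the calculation's numbers.

Read the drawing as it did. The ring has four atoms: O5, C6, C7 and C8. C8 carries the carbonyl oxygen, C7 is a methylene, and C6 carries an exocyclic double bond to a carbon that bears the cyanomethyl group. When C7-C6 and C8-O5 break, the ring gives two fragments: C7 with C8 on one side, and C6 with O5 and the side chain on the other.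

As drawn, from left to right, this step is a [2+2] cycloreversion of a 4-alkylidene beta-lactone to two ketenes.

The forecaster reasoned that two sigma bonds would be traded for two weaker pi bonds in the ketenes. It expected the step to run uphill, and it expected a barrier to match. It concluded that the transition state would be late and would look like the products. The forecaster judged C8-O5 to be the weaker bond, and it reasoned that this polar bond would stretch further at the saddle point than C7-C6. It guessed a length for each of the two bonds, and it guessed one figure for the barrier.

Now let's go through the calculation, one question at a time. Energy comes first. Energies are given in electronic energy at PBE0-D3(BJ)/def2-TZVP//B3LYP-D3(BJ)/def2-SVP in the gas phase, unless something else is named, and a barrier is counted from the reactant at its lowest located minimum. Take the two ends of the path: between the lactone and the separated ketenes stands a reaction energy in electronic energy between the separate, relaxed molecules of the two sides at PBE0-D3(BJ)/def2-TZVP//B3LYP-D3(BJ)/def2-SVP in the gas phase that comes to 33.2 kcal/mol. The path between those ends passes over a 46.0 kcal/mol barrier in electronic energy above the reactant at its lowest located minimum at PBE0-D3(BJ)/def2-TZVP//B3LYP-D3(BJ)/def2-SVP in the gas phase. The blind forecast of 49.0 kcal/mol for the barrier in electronic energy above the reactant at its lowest located minimum at PBE0-D3(BJ)/def2-TZVP//B3LYP-D3(BJ)/def2-SVP in the gas phase lies 3.0 kcal/mol over the calculated value.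

Next comes the geometry, and it helps to begin from where the two bonds start. The lactone ring has C7-C6 measuring 1.51 Å at the reactant end of the path and C8-O5 measuring 1.40 Å. For the carbon-carbon bond, the optimised structure has C7-C6 measuring 1.63 Å at the transition state. The forecast of 1.95 Å for C7-C6 is 0.32 Å longer than the calculated value. Over on the carbon-oxygen side, the same structure has C8-O5 measuring 2.41 Å. The forecast of 2.15 Å for C8-O5 is 0.26 Å shorter than the calculated value.

A second measure tells us how far each bond has come. The charges are IAO charges and the bond orders are of Wiberg's kind, in the IAO basis, at B3LYP-D3(BJ)/def2-SVP. The two breaking bonds show a C7-C6 bond order of 0.74 at the transition state and a C8-O5 bond order of 0.15. The two fragments show a C7-C8 bond order of 1.20 and an O5-C6 bond order of 1.44. For the charge on the ring oxygen, O5 carries a charge of -0.34 e on O5 at the reactant end of the path and a charge of -0.55 e on O5 at the transition state.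

Now look at the motion across the saddle point, which has a single imaginary frequency of 327i cm-1. Of the stretching of the two breaking bonds in the imaginary mode, C8-O5 makes up 84%. Along the path C8-O5 changes before C7-C6, and the path has a single stage. Counted as progress, C7-C6 stands at 26% of its change in bond order at the transition state, and C8-O5 stands at 85% of its change in bond order. On average the two breaking bonds stand at 56% of their change in bond order.

That leaves the overall look of the transition state. The blind forecast that the transition state would be late does not hold: the saddle point is central.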